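The forecaster could see the structures, the bonds that change, the level and the medium; it could see no number of the calculation. The drawn step is `CC(C)[O-:4].C[C@@H]1[CH2:1][O:2]1>>CC(C)[O:4][CH2:1][C@@H](C)[O-:2]`. The step drawn here, read from left to right, is a ring opening of an epoxide by an anionic nucleophile. Partner A is `CC(C)[O-:4]`, which bears O4, and partner B is `C[C@@H]1[CH2:1][O:2]1`, which bears C1 and O2.

What can be read off the drawing? Partner A carries its negative charge on O4, an oxygen bound to a carbon that bears two methyl groups. Partner B is a three-membered ring of C1, O2 and a second carbon. That second carbon bears the methyl group, and C1 bears hydrogens alone. O4-C1 forms and C1-O2 breaks, so the ring opens and the negative charge ends up on O2 in the product.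

How high should the barrier be? The forecaster reasoned that the anion of partner A should be a strong nucleophile and that its two methyl groups would leave the approach to C1 open. It argued that the polar medium would stabilise the localized anion and that this would raise the barrier, since charge should be more dispersed at the transition state. It reasoned that opening the ring would pay back part of that cost. The forecaster guessed one figure for the climb above the complex of the two partners.

What should the transition state look like? The forecaster thought that the bond being made and the bond being broken would both join carbon to oxygen and would balance each other. It expected C1-O2 to be stretched from its ring value and O4-C1 to be still long at the saddle point, and it guessed a figure for each. It concluded that the transition state should be central.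

How many stages does the path have? The path runs in one stage. The saddle point has a single imaginary frequency of 563i cm-1 and an angle O4-C1-O2 of 163° at the transition state. Of the stretching of the two forming and breaking bonds in the imaginary mode, O4-C1 makes up 48%, and of the stretching of the two forming and breaking bonds in the imaginary mode, C1-O2 makes up 52%.

What happens to the ring bond? The ring of partner B enters the step with C1-O2 measuring 1.44 Å at the reactant end of the path. The optimised saddle point has C1-O2 measuring 1.77 Å at the transition state. The forecast of 1.95 Å for C1-O2 was 0.18 Å too long.

The new bond comes next. The product has O4-C1 measuring 1.43 Å at the product end of the path. The saddle point has O4-C1 measuring 2.15 Å at the transition state. The forecast of 2.05 Å for O4-C1 was 0.10 Å too short, which counts as a hit.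

How far have the two bonds come in electronic terms? Bond orders are Wiberg bond orders in the IAO basis and charges are IAO charges, at B3LYP-D3(BJ)/ma-def2-SVP (with p functions on hydrogen). The saddle point shows a bond order of 0.27 for O4-C1 at the transition state and a bond order of 0.59 for C1-O2. O4-C1 stands at 28% of its change in bond order, and C1-O2 stands at 39% of its change in bond order. On average the two forming and breaking bonds stand at 34% of their change in bond order, with a synchronicity of 0.84 at the transition state. The blind forecast that the transition state would be central does not hold: this is an early transition state.

Where does the charge go? On the attacking oxygen the path opens on O4 with a charge of -1.02 e at the reactant end of the path, and the saddle point has O4 with a charge of -0.84 e at the transition state. On the ring oxygen the path opens on O2 with a charge of -0.48 e at the reactant end of the path, and the saddle point has O2 with a charge of -0.70 e at the transition state. Partner A has given up 0.22 e of charge at the transition state, and partner B has taken up 0.22 e of charge at the transition state.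

Which orbitals face each other across the smaller gap? The two frontier levels in question are the HOMO of partner A at -4.8 eV at B3LYP-D3(BJ)/ma-def2-SVP (with p functions on hydrogen) and the LUMO of partner B at 0.5 eV at B3LYP-D3(BJ)/ma-def2-SVP (with p functions on hydrogen). The gap from the HOMO of partner A to the LUMO of partner B at B3LYP-D3(BJ)/ma-def2-SVP (with p functions on hydrogen), 5.3 eV, is smaller than the gap from the HOMO of partner B to the LUMO of partner A at B3LYP-D3(BJ)/ma-def2-SVP (with p functions on hydrogen), 8.3 eV.

That leaves the energy of the step. Barriers are counted from the complex of the two partners; unless something else is named they are given in electronic energy, in a conductor-like polarizable continuum model of methanol, at ωB97M-V/def2-TZVP//B3LYP-D3(BJ)/ma-def2-SVP (with p functions on hydrogen); the geometries were optimised in that medium too. Reshaping the two partners has its price: the electronic distortion energy of partner A at B3LYP-D3(BJ)/ma-def2-SVP (with p functions on hydrogen) in a conductor-like polarizable continuum model of methanol, 0.1 kcal/mol, is smaller than that of partner B, 17.2 kcal/mol. The 0.1 kcal/mol of electronic energy to distort partner A, the 17.2 kcal/mol of electronic energy to distort partner B and the electronic interaction energy of -7.1 kcal/mol between them add up to the barrier of 10.2 kcal/mol in electronic energy above the separated molecules at B3LYP-D3(BJ)/ma-def2-SVP (with p functions on hydrogen) in a conductor-like polarizable continuum model of methanol.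

Over the whole step, the calculation gives a -24.3 kcal/mol reaction energy in electronic energy between the minima at the two ends of the path at ωB97M-V/def2-TZVP//B3LYP-D3(BJ)/ma-def2-SVP (with p functions on hydrogen) in a conductor-like polarizable continuum model of methanol.

The height of the climb remains. The step has a 13.6 kcal/mol barrier in electronic energy above the complex of the two partners at ωB97M-V/def2-TZVP//B3LYP-D3(BJ)/ma-def2-SVP (with p functions on hydrogen) in a conductor-like polarizable continuum model of methanol. The blind forecast of 17.0 kcal/mol for the barrier in electronic energy above the complex of the two partners at ωB97M-V/def2-TZVP//B3LYP-D3(BJ)/ma-def2-SVP (with p functions on hydrogen) in a conductor-like polarizable continuum model of methanol was 3.4 kcal/mol too high.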